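When this five-membered ring lets go of sulfur dioxide, what separates the way to the E-alkene from the way to the Z-alkene? The E-alkene path starts from `CC(C)O[C:5]1=[CH:4][C@H:2](C)[S:3](=O)(=O)[CH2:7]1`, the Z-alkene path from `CC(C)O[C:5]1=[CH:4][C@@H:2](C)[S:3](=O)(=O)[CH2:7]1`. In both drawings C2 carries a methyl group, C5 an isopropoxy group and S3 two oxygens; C7 is a methylene group between C5 and S3, and C4 and C5 share the double bond of the ring. The two drawings are mirror images, differing in the hand at C2, but that hand is arbitrary: either enantiomer can take either path.

Which bonds change? C2-S3 breaks and C7-S3 breaks, and S3 leaves with its two oxygens as sulfur dioxide, `O=S=O`. C2-C4 rises to a double bond, C5-C7 rises to a double bond, and C4-C5 drops to a single bond. Written out, the E-alkene path is `CC(C)O[C:5]1=[CH:4][C@H:2](C)[S:3](=O)(=O)[CH2:7]1>>CC(C)O[C:5](/[CH:4]=[CH:2]/C)=[CH2:7].O=[S:3]=O` and the Z-alkene path is `CC(C)O[C:5]1=[CH:4][C@@H:2](C)[S:3](=O)(=O)[CH2:7]1>>CC(C)O[C:5](/[CH:4]=[CH:2]\C)=[CH2:7].O=[S:3]=O`. Both paths share this list of bonds; each goes by the name of the alkene that remains, `[CH2:7]=[C:5](/[CH:4]=[CH:2]/C)OC(C)C` or `[CH2:7]=[C:5](/[CH:4]=[CH:2]\C)OC(C)C`. The two alkenes differ at the C2-C4 double bond. Three questions stay open: how far have the breaking bonds come at each transition state, how high is each barrier, and what sets the two transition states apart?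

Start with the breaking bonds. By bond order is meant the Wiberg bond order in the IAO basis, by charge the IAO charge, at B3LYP-D3(BJ)/def2-SVP. Where on the path do the saddle points stand? The transition state is central in both paths. Following the E-alkene path to its saddle point, the two breaking bonds have made 45% of their change in bond order on average at the E-alkene transition state. Along the Z-alkene path, the two breaking bonds have made 51% of their change in bond order on average at the Z-alkene transition state.

How high does each path reach? Barriers are counted from the reactant at its lowest located minimum; unless something else is named they are given in electronic energy, in the gas phase, at ωB97M-V/def2-TZVP//B3LYP-D3(BJ)/def2-SVP. In the calculation, from the E-alkene path to the Z-alkene path the barrier in electronic energy above the reactant at its lowest located minimum at ωB97M-V/def2-TZVP//B3LYP-D3(BJ)/def2-SVP in the gas phase goes up by 6.0 kcal/mol, from 31.2 kcal/mol to 37.2 kcal/mol. The E-alkene path is favoured over the Z-alkene path, of the paths computed.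

What sets the two transition states apart? The atoms at the ends of the breaking bonds come into view next. The two paths are about the same in the charge on C2, the charge on C7 and the synchronicity, all at the transition state. S3 is the atom that both breaking bonds share. At that atom, the charge on S3 at the E-alkene transition state, 1.54 e, is more positive than that at the Z-alkene transition state, 1.50 e. Which breaking bond has come further at each saddle point? C2-S3 is further along than C7-S3 at the E-alkene transition state, and at the Z-alkene transition state, C7-S3 is less advanced than C2-S3.

Now the end of each path, where the alkene and sulfur dioxide stand apart as separate molecules. Here the calculation has it that the reaction energy in electronic energy between the separate, relaxed molecules of the two sides at ωB97M-V/def2-TZVP//B3LYP-D3(BJ)/def2-SVP in the gas phase on the Z-alkene path, 20.0 kcal/mol, is higher than that on the E-alkene path, 17.0 kcal/mol.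

A last question concerns the level used for the geometries: how do the two barriers stand there? Computed there, the barrier in electronic energy above the reactant at its lowest located minimum at B3LYP-D3(BJ)/def2-SVP in the gas phase on the E-alkene path, 17.5 kcal/mol, is lower than that on the Z-alkene path, 21.4 kcal/mol.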